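`CC[C:1]([CH:2]=[CH2:3])=[CH2:8].Clc1ccccc1[CH:9]=[O:7]`

What does exchanging the ethyl group on C1 of the diene for an acetyl group do to the barrier of its ring closure with ortho-chlorobenzaldehyde, and what does the transition state look like in each case?

As drawn, the ethyl member is `CC[C:1]([CH:2]=[CH2:3])=[CH2:8].Clc1ccccc1[CH:9]=[O:7]>>CC[C:1]1=[CH:2][CH2:3][O:7][C@H:9](c2ccccc2Cl)[CH2:8]1`, and the acetyl member is `CC(=O)[C:1]([CH:2]=[CH2:3])=[CH2:8].Clc1ccccc1[CH:9]=[O:7]>>CC(=O)[C:1]1=[CH:2][CH2:3][O:7][C@@H:9](c2ccccc2Cl)[CH2:8]1`. In both, the aldehyde carbon C9 and its oxygen O7 add across the diene ends C8 and C3. C8-C9 and C3-O7 form, C9-O7, C8-C1 and C2-C3 drop to single bonds, C1-C2 rises to a double bond, and a ring of six atoms closes. The varied group sits on C1, which forms no new bond but stands next to C8, an atom that does. The ortho-chlorophenyl group sits on C9, the partner of C8 in the new bond. The ethyl group puts a plain carbon chain on C1, and the acetyl group puts a carbonyl there.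

From the structures one would expect the aldehyde carbon C9 to call for a nucleophilic C8. The forecaster reasoned that the ethyl group would donate a little electron density and leave C8 nucleophilic. The forecaster reasoned that the acetyl group would withdraw electron density through conjugation and drain C8, which would work against the bond to C9. The forecaster concluded that the ethyl member would have the lower barrier and fixed on a figure for the gap.

In the calculation, what follows is electronic energy at ωB97M-V/def2-TZVP on geometries from B3LYP-D3(BJ)/def2-SVP in the gas phase, with each barrier counted from the separated molecules, wherever nothing else is named. The blind forecast that the ethyl member would have the lower barrier does not hold: the barrier in electronic energy above the separated molecules at ωB97M-V/def2-TZVP//B3LYP-D3(BJ)/def2-SVP in the gas phase for the acetyl member, 18.5 kcal/mol, is lower than that for the ethyl member, 20.6 kcal/mol. On the size of the gap, the blind forecast of 4.0 kcal/mol for the gap by which the ethyl member would lie below the other, both barriers taken in electronic energy above the separated molecules at ωB97M-V/def2-TZVP//B3LYP-D3(BJ)/def2-SVP in the gas phase, came out 6.1 kcal/mol too large. Going from the ethyl group to the acetyl group on C1, the barrier in electronic energy above the separated molecules at ωB97M-V/def2-TZVP//B3LYP-D3(BJ)/def2-SVP in the gas phase of the acetyl member lies 2.1 kcal/mol below that of the ethyl member.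

At the transition state of each member the reacting atoms form a ring of six atoms, endo. The bond to ask about next is C8-C9, beside the varied group, and then C3-O7. Charges are IAO charges and bond orders are Wiberg bond orders in the IAO basis, at B3LYP-D3(BJ)/def2-SVP. For these two bonds and their carbon atoms, the two members are about the same in the mean share of their change in bond order that the two forming bonds have made, the charge on C8, the charge on C3, the charge on C9 and the synchronicity, all at the transition state. The transition state is central in both members. At the oxygen end of C3-O7, the charge on O7 at the transition state of the acetyl member, -0.42 e, is more positive than that at the transition state of the ethyl member, -0.45 e.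

At the product end of the step, the reaction energy in electronic energy between the separate, relaxed molecules of the two sides at ωB97M-V/def2-TZVP//B3LYP-D3(BJ)/def2-SVP in the gas phase for the acetyl member, -31.7 kcal/mol, is lower than that for the ethyl member, -27.8 kcal/mol. The calculation also has a second comparison of the barriers, in which the barrier in electronic energy above the separated molecules at B3LYP-D3(BJ)/def2-SVP in the gas phase for the acetyl member, 12.6 kcal/mol, is lower than that for the ethyl member, 15.2 kcal/mol.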